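Question: how far along its path does the saddle point of this step lie, and where does that place it among the steps of its class?

At the reactant end of the path, before any bond has started to change, there are two molecules and nothing joins them. The reaction as drawn is `C[c:2]1[n:11][n:6][cH:5][n:1][n:8]1.COC(=O)O[CH:10]=[CH2:3]>>COC(=O)O[C@H:10]1[C@H:5]2[N:6]=[N:11][C@:2](C)([N:8]=[N:1]2)[CH2:3]1`. The step drawn here, read from left to right, is a Diels-Alder reaction of an azine with an alkene.

The azine is `C[c:2]1[n:11][n:6][cH:5][n:1][n:8]1`, a six-membered ring that runs C2, N11, N6, C5, N1, N8 and back to C2. Its two carbons face each other across the ring, and each lies between two nitrogens: C2 between N8 and N11, C5 between N1 and N6. C2 carries a methyl group, and C5 carries a hydrogen. The alkene is `[CH2:3]=[CH:10]OC(=O)OC`, with its double bond between C3 and C10. C3 is a methylene end with two hydrogens and no other group. C10 carries one hydrogen and the oxygen of a methyl carbonate group, whose carbonyl carbon bears a second oxygen with a methyl group on it. The carbonate group therefore stands on an alkene carbon through oxygen, and its carbonyl carbon is one atom removed from C10.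

Two bonds form: C2-C3 joins the methyl-bearing carbon of the ring to the methylene end, and C5-C10 joins the hydrogen-bearing carbon of the ring to the oxygen-bearing carbon of the alkene. No bond breaks in this step; the remaining changes are changes of order. C3-C10 drops to a single bond. Each of C2-N8, C2-N11, N1-C5 and N6-C5 drops to a single bond. N8-N1 rises to a double bond, and N11-N6 rises to a double bond.

The product is `COC(=O)O[C@@H:10]1[CH2:3][C@:2]2(C)[N:11]=[N:6][C@H:5]1[N:1]=[N:8]2`. In it, C2 and C5 are linked by three bridges of two atoms each: N8 and N1, N11 and N6, C3 and C10. C2 keeps its methyl group and C5 its hydrogen. C10 keeps the carbonate group and stands next to C5, and C3 stands next to C2.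

How far a bond has come means the share that it has made of its change in Wiberg bond order between the path's two ends; energies are electronic, at B3LYP-D3(BJ)/def2-SVP, in the gas phase, counted from the complex of the two partners. The step has a barrier of 18.9 kcal/mol and a reaction energy of -13.0 kcal/mol. The saddle point has C2-C3 at 2.06 Å (bond order 0.43) and C5-C10 at 2.19 Å (bond order 0.34). At the saddle point the two forming bonds have come 41% of their way on the mean; its class, 210 steps computed alike, has a median of 42%, with eight of ten from 39% to 44%: this step lies inside that span. These steps split at their median reaction energy, -7.0 kcal/mol: the more downhill half has its saddle points at a median of 41%, the other half at 43%: in this class the bonds have come less far at the saddle points of the more downhill steps; this step is of the more downhill half. Three classes, computed alike and ordered by their median reaction energies, each with that median and, behind it, the median of how far the bonds have come at its saddle points: 57 steps of the kind a 1,3-dipolar cycloaddition of an azomethine imine to an alkyne: -58.7 kcal/mol, 24%; 45 steps of the kind a 1,3-dipolar cycloaddition of an azimine to an alkene: -26.9 kcal/mol, 39%; this step's own class, 210 steps: -7.0 kcal/mol, 42%. Eight of ten or more of the steps of this step's class keep within 3 points of its median; allow for as much on a next step of the class; less far the more downhill that next step is. For steps of this kind the more reliable ωB97M-V/def2-TZVP puts the reaction energy about 6 kcal/mol lower than B3LYP-D3(BJ)/def2-SVP does, which would make it about -19 kcal/mol for this step. At ωB97M-V/def2-TZVP the median reaction energy for this step's class would be about -13 kcal/mol in place of -7.0 kcal/mol.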